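Let us begin with what the board shows before any arithmetic. On one side we have `[CH3:3][OH:1]`, whose C3 carries H3 and whose O1 carries H1. On the other side we have the ketone `COC[C:7](=[O:2])c1ccc(C(F)(F)F)cc1`, whose C7 bears O2, a methoxymethyl arm and an aryl ring. As drawn, H3-C3 breaks and H3-C7 forms, while O1-H1 breaks and H1-O2 forms. C3-O1 rises to a double bond and C7-O2 drops to a single bond.

The one change is the place of the trifluoromethyl group on that ring. It stands para to C7 in the 4-(trifluoromethyl)phenyl member and meta to C7 in the 3-(trifluoromethyl)phenyl member, `COCC(=O)c1cccc(C(F)(F)F)c1`. The group sits on no atom that gains or loses a bond, and on none next to one.

The forecaster reasoned that the group would pull on C7 through the ring from either position. The forecaster expected that pull to be slightly stronger from the meta position. The forecaster argued that a group at the para position would oppose the ring's donation into the carbonyl. That should raise the energy of the ketone by more than it would raise the energy of the transition state. The forecaster concluded that these effects would largely cancel. The two barriers should come out about the same, with the 4-(trifluoromethyl)phenyl member very slightly below the other.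

The level is ωB97M-V/def2-TZVP//B3LYP-D3(BJ)/def2-SVP in the gas phase and the energies are given in electronic energy, unless something else is named; a barrier is counted from the separated molecules. The blind forecast that the two barriers would come out about the same does not hold: the barrier in electronic energy above the separated molecules at ωB97M-V/def2-TZVP//B3LYP-D3(BJ)/def2-SVP in the gas phase for the 3-(trifluoromethyl)phenyl member, 30.7 kcal/mol, is lower than that for the 4-(trifluoromethyl)phenyl member, 32.2 kcal/mol. On the size of the difference, the blind forecast of 0.4 kcal/mol for the gap between the two barriers in electronic energy above the separated molecules at ωB97M-V/def2-TZVP//B3LYP-D3(BJ)/def2-SVP in the gas phase came out 1.1 kcal/mol too small. In the calculation, the barrier in electronic energy above the separated molecules at ωB97M-V/def2-TZVP//B3LYP-D3(BJ)/def2-SVP in the gas phase of the 3-(trifluoromethyl)phenyl member lies 1.5 kcal/mol below that of the 4-(trifluoromethyl)phenyl member.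

Now we draw the two transition states. By bond order is meant the Wiberg bond order in the IAO basis, at B3LYP-D3(BJ)/def2-SVP. The ring hangs on C7. The next bonds to ask about are those of H3, the hydrogen travelling between C3 and C7. H3-C3 and H3-C7 are about equally far along at the transition state of the 4-(trifluoromethyl)phenyl member, and H3-C3 and H3-C7 are about equally far along at the transition state of the 3-(trifluoromethyl)phenyl member. The other hydrogen, H1, travels between O1 and O2. H1-O2 and O1-H1 are about equally far along at the transition state of the 4-(trifluoromethyl)phenyl member, and at the transition state of the 3-(trifluoromethyl)phenyl member, H1-O2 and O1-H1 are about equally far along.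

Setting the pair side by side, the two members are about the same in the mean share of their change in bond order that the four forming and breaking bonds have made, the share of its change in bond order that H3-C7 has made, the share of its change in bond order that H1-O2 has made, the share of its change in bond order that H3-C3 has made, the share of its change in bond order that O1-H1 has made and the synchronicity, all at the transition state. On the position along the path, the transition state is central in both members.

The step ends in `C=O` with the alcohol `COC[C@H](O)c1ccc(C(F)(F)F)cc1` or `COC[C@H](O)c1cccc(C(F)(F)F)c1`. For that end of the step, the reaction energy in electronic energy between the separate, relaxed molecules of the two sides at ωB97M-V/def2-TZVP//B3LYP-D3(BJ)/def2-SVP in the gas phase for the 4-(trifluoromethyl)phenyl member, 5.9 kcal/mol, and that for the 3-(trifluoromethyl)phenyl member, 5.9 kcal/mol, are about the same. We close the board with the other pair of barriers, where the barrier in electronic energy above the separated molecules at B3LYP-D3(BJ)/def2-SVP in the gas phase for the 3-(trifluoromethyl)phenyl member, 22.0 kcal/mol, is lower than that for the 4-(trifluoromethyl)phenyl member, 23.6 kcal/mol.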